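`CS[C:4](=[S:5])[O:3][c:1]1ccccc1-c1ccc(F)cc1>>CS[C:4]([S:5][c:1]1ccccc1-c1ccc(F)cc1)=[O:3]`

`COc1cccc[c:1]1[O:3][C:4](SC)=[S:5]>>COc1cccc[c:1]1[S:5][C:4](SC)=[O:3]`

Read from left to right, both reactions drawn here are of one class: each is a 1,3 shift of an aryl group from oxygen to sulfur in O-aryl thiono compounds.

Both reactions share one reacting core. In each reactant a benzene ring carries the oxygen O3 at C1, and O3 is joined to the thiocarbonyl carbon C4, which holds the doubly bonded sulfur S5 and a methylthio group. In both reactions the C1-S5 bond forms and the C1-O3 bond breaks. C4 stays bound to both heteroatoms: O3-C4 rises to a double bond and C4-S5 drops to a single bond. The methylthio group remains on C4, and none of its bonds changes as drawn.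

The two reactants differ in one group on the benzene ring. The 4-fluorophenyl member has a second benzene ring, joined by a carbon-carbon bond to the ring atom next to C1 and bearing a fluorine para to that link. The methoxy member has a methoxy group on that same ring atom, bound through its oxygen. The changed group thus stands next to C1, on a ring atom that neither gains nor loses a bond. The other four ring positions carry hydrogen in both members.

In each product S5 links C1 to C4, and C4 is a carbonyl carbon with O3 as its oxygen and the methylthio group as its other substituent. The changed group stands next to C1 in the products as well.

One set of geometries, from B3LYP-D3(BJ)/def2-SVP, serves both levels; two barriers that lie 1.0 kcal/mol or less apart count as too close to call; both members' barriers are counted from the reactant at its lowest located minimum; every barrier below is an electronic energy in the gas phase. For the 4-fluorophenyl member the barrier at B3LYP/def2-SVP is 40.3 kcal/mol, for the methoxy member it is 41.5 kcal/mol; the gap is 1.2 kcal/mol, and the lower barrier is the 4-fluorophenyl member's. The barriers at B3LYP-D3(BJ)/def2-SVP are 40.8 kcal/mol for the 4-fluorophenyl member and 41.5 kcal/mol for the methoxy member: the two lie 0.7 kcal/mol apart, too close to call. Between B3LYP/def2-SVP and B3LYP-D3(BJ)/def2-SVP the two barriers move by +0.5 kcal/mol (the 4-fluorophenyl member) and 0.0 kcal/mol (the methoxy member); taken as the methoxy member's barrier less the 4-fluorophenyl member's, the gap is +1.2 kcal/mol at B3LYP/def2-SVP and +0.7 kcal/mol at B3LYP-D3(BJ)/def2-SVP, a move of 0.5 kcal/mol. With 160 pairs of 145 reactions of this class counted, the same change of level moves a barrier by 0.3 kcal/mol in the median and a pair's gap by 0.1 kcal/mol, sizes without sign; eight of ten gaps move by 0.5 kcal/mol or less; 48 of the pairs have a gap that is called at B3LYP/def2-SVP: at B3LYP-D3(BJ)/def2-SVP the order is kept in 39 of these, turned round in none and too close to call in 9; the class's count takes in this pair too. Should a further pair of this class come up, what the gap is at B3LYP/def2-SVP serves as the estimate at B3LYP-D3(BJ)/def2-SVP, and eight of ten stay within 0.5 kcal/mol of that; the barriers themselves move at least twice as far: 0.3 kcal/mol in the median against 0.1 kcal/mol; what is counted is what the change of level does to a pair's gap, not the error of either level. For this pair the gap's move is 0.5 kcal/mol: within the 0.5 kcal/mol that covers eight cases of ten; and the order that is called at B3LYP/def2-SVP cannot be called at B3LYP-D3(BJ)/def2-SVP.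

How often such an estimate holds was counted on some computed cases of the class; for further cases it may hold less often.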